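Which bonds, atom label by atom label, have to be made and broken in this reaction: `Fc1cccc([C:7]([CH:9]=[C:10]=[O:8])=[O:6])c1.C[C:5](C(F)(F)F)=[O:2]>>C[C@:5]1(C(F)(F)F)[O:6][C:7](c2cccc(F)c2)=[CH:9][C:10](=[O:8])[O:2]1`?

The step drawn here, read from left to right, is a [4+2] cycloaddition of an alpha-oxoketene with a carbonyl compound to a 1,3-dioxin-4-one.

You have to make two bonds, O6-C5 and C10-O2. And which have to be broken? No pair of atoms bonded on the left stands apart on the right; the other changes are changes of multiplicity.

What are the two molecules you start from? On one side stands the alpha-oxoketene, `[O:8]=[C:10]=[CH:9][C:7](=[O:6])c1cccc(F)c1`. Its C7 carries the meta-fluorophenyl ring and a double bond to O6. Its C9, with one hydrogen, links C7 to the ketene carbon C10, which is double-bonded to both C9 and O8. On the other side stands `C[C:5](=[O:2])C(F)(F)F`, a ketone whose carbonyl carbon C5 bears a methyl group and a trifluoromethyl group and is double-bonded to O2. The product, `C[C@@]1(C(F)(F)F)OC(=O)C=C(c2cccc(F)c2)O1`, is one molecule with a six-membered ring.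

How do the drawn bonds change? C5-O2 drops to a single bond. O6-C7 drops to a single bond. C9-C10 drops to a single bond. C7-C9 rises to a double bond.

What do you find at the reacting atoms on the product side? C5 holds O2, O6, the methyl group and the trifluoromethyl group, four different partners, and it is drawn as a stereocentre of one configuration. C10 holds O2, C9 and its carbonyl oxygen O8. C7 holds O6 and the aryl ring.

The comparison is of electronic energies in the gas phase; both levels are run on one set of geometries, from B3LYP-D3(BJ)/def2-SVP; by reaction energy is meant the difference between the separate, relaxed molecules of the two sides. At M06-2X/def2-TZVP this step's reaction energy is -32.5 kcal/mol; at ωB97M-V/def2-TZVP it is -30.6 kcal/mol; that is a shift of +1.9 kcal/mol. Within the class, over 473 counted steps, the same change of level shifts the reaction energy by +1.9 kcal/mol in the median, by +1.2 kcal/mol to +2.5 kcal/mol in eight of ten; among those counted, this step lies inside that span. On a further step of the class, the estimate of the reaction energy at ωB97M-V/def2-TZVP is the value at M06-2X/def2-TZVP plus 1.9 kcal/mol, usually to within 0.7 kcal/mol, that span's farthest reach from its median; what the margin covers is the shift's spread among the counted steps, not the error of either level. On this step -32.5 kcal/mol plus 1.9 kcal/mol gives -30.6 kcal/mol, which is the value computed at ωB97M-V/def2-TZVP to the tenth.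

How often such an estimate holds was counted on some computed cases of the class; for further cases it may hold less often.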